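What sits on the reacting atoms? The drawing settles that: `CC[N-:9]/[N+:4](C)=[N:8]/C.COC(=O)[CH:6]=[CH2:5]>>CC[N:9]1[N:4](C)[N:8](C)[C@@H:6](C(=O)OC)[CH2:5]1`. N9 bears an ethyl group and the formal negative charge, N8 bears a methyl group, and the nitrogen between them, N4, bears a methyl group and the formal positive charge. On the other partner, C6 carries the ester group and C5 is a methylene end. As drawn, from left to right, this step is a 1,3-dipolar cycloaddition of an azimine to an alkene. What has to change? N8-C6 forms and N9-C5 forms, which closes a five-membered ring of N9, N4, N8, C6 and C5, while C6-C5 drops to a single bond and N8-N4 drops to a single bond.

How high should the climb be? The forecaster reasoned that an azimine was a poorly stabilised dipole with a small frontier gap toward an acrylate, so the barrier should be low. And what should the whole step yield? The forecaster judged that trading the two double bonds for two new carbon-nitrogen single bonds would be favourable. It reasoned that repelling lone pairs and weak nitrogen-nitrogen single bonds in the product ring would pull back some of that gain.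

What terms must a number carry before it can answer? The level is ωB97M-V/def2-TZVP//B3LYP-D3(BJ)/def2-SVP in the gas phase and the energies are given in electronic energy, unless something else is named; a barrier is counted from the separated molecules. The transition state computed for this step is the exo one. How high, then, is the saddle point? The calculation arrives at an 11.8 kcal/mol barrier in electronic energy above the separated molecules at ωB97M-V/def2-TZVP//B3LYP-D3(BJ)/def2-SVP in the gas phase. Turning to that height, the blind forecast of 10.0 kcal/mol for the barrier in electronic energy above the separated molecules at ωB97M-V/def2-TZVP//B3LYP-D3(BJ)/def2-SVP in the gas phase lies 1.8 kcal/mol under the calculated value and counts as a hit.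

Is the figure tied to one method? The barrier in electronic energy above the separated molecules in the gas phase, always with the saddle point and the minima on both sides as optimised at B3LYP-D3(BJ)/def2-SVP, comes to 6.4 kcal/mol at B3LYP-D3(BJ)/def2-SVP, 12.1 kcal/mol at B3LYP-D3(BJ)/def2-TZVP, 11.8 kcal/mol at M06-2X/def2-TZVP, 9.9 kcal/mol at PBE0-D3(BJ)/def2-TZVP and 11.8 kcal/mol at ωB97M-V/def2-TZVP. How far does each method stand from the one that produced the geometries? Going from B3LYP-D3(BJ)/def2-SVP to B3LYP-D3(BJ)/def2-TZVP//B3LYP-D3(BJ)/def2-SVP, in electronic energy in the gas phase, raises the barrier, counted from the separated molecules, by 5.7 kcal/mol. In the next comparison, going from B3LYP-D3(BJ)/def2-SVP to M06-2X/def2-TZVP//B3LYP-D3(BJ)/def2-SVP, in electronic energy in the gas phase, raises the barrier, counted from the separated molecules, by 5.4 kcal/mol. The third comparison runs the same way: going from B3LYP-D3(BJ)/def2-SVP to PBE0-D3(BJ)/def2-TZVP//B3LYP-D3(BJ)/def2-SVP, in electronic energy in the gas phase, raises the barrier, counted from the separated molecules, by 3.5 kcal/mol.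

And what of a continuum around the molecules? Going from the gas phase to a conductor-like polarizable continuum model of acetonitrile at B3LYP-D3(BJ)/def2-SVP, in electronic energy, raises the barrier, counted from the separated molecules, by 2.1 kcal/mol. With the second model of that solvent, going from the gas phase to the SMD (solvation model based on density) continuum model of acetonitrile at B3LYP-D3(BJ)/def2-SVP, in electronic energy, raises the barrier, counted from the separated molecules, by 1.6 kcal/mol. A different solvent comes next: going from the gas phase to a conductor-like polarizable continuum model of toluene at B3LYP-D3(BJ)/def2-SVP, in electronic energy, raises the barrier, counted from the separated molecules, by 1.3 kcal/mol. Its second model remains to be checked: going from the gas phase to the SMD (solvation model based on density) continuum model of toluene at B3LYP-D3(BJ)/def2-SVP, in electronic energy, moves the barrier, counted from the separated molecules, by 0.7 kcal/mol, which counts as about the same.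

Where does the step lead? The calculation reports a reaction energy in electronic energy between the minima at the two ends of the path at ωB97M-V/def2-TZVP//B3LYP-D3(BJ)/def2-SVP in the gas phase that comes to -26.9 kcal/mol. The geometry's method has a reaction energy in electronic energy between the minima at the two ends of the path at B3LYP-D3(BJ)/def2-SVP in the gas phase that comes to -21.0 kcal/mol. Beside these stands a reaction energy in electronic energy between the separate, relaxed molecules of the two sides at ωB97M-V/def2-TZVP//B3LYP-D3(BJ)/def2-SVP in the gas phase that comes to -31.5 kcal/mol. On the energy of the whole step, the blind forecast of -32.0 kcal/mol for the reaction energy in electronic energy between the separate, relaxed molecules of the two sides at ωB97M-V/def2-TZVP//B3LYP-D3(BJ)/def2-SVP in the gas phase lies 0.5 kcal/mol under the calculated value and counts as a hit.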